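The question is what the step `C[C@@:3]12C[C@@H]([N+](=O)[O-])[C@@H:7]([CH:9]=[N:1]1)[N:4]=[N:2]2>>C[C:3]1=[N:1][CH:9]=[CH:7][C@H]([N+](=O)[O-])C1.[N:4]#[N:2]` costs, how far its two breaking bonds are stretched at the transition state, and what that transition state looks like.

The forecaster's first thought on seeing these structures was that a very stable small molecule would be released and that conjugation would be created in the ring. As drawn, from left to right, this step is a retro-Diels-Alder loss of dinitrogen from the bicyclic adduct of an azine and an alkene.

The drawn reactant holds a six-membered ring with one nitrogen in it, bridged by an azo unit. N2 and N4 are joined by a double bond, and each of them is bonded to one bridgehead carbon. C3 carries the methyl group and is bonded to N1 and to the methylene carbon. C7 carries a hydrogen and is bonded to C9, which has its double bond to N1. The nitro group sits on the saturated ring carbon between the methylene carbon and C7. The bonds that break are C3-N2 and N4-C7. On the product side N2 and N4 leave as dinitrogen, N2-N4 rises to a triple bond, C3-N1 rises to a double bond, C7-C9 rises to a double bond and C9-N1 drops to a single bond.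

From that release the forecaster expected a large driving force, and it reasoned that the transition state should sit on the reactant side. With so much to gain, the transition state should be early and both breaking bonds should be only modestly stretched. The two bonds should differ all the same. The forecaster mistakenly reasoned that electron deficiency developing at C7 would spread over C9 and N1, though resonance could pass it only to the electronegative N1, which bears it poorly; on the forecaster's premise, N4-C7 should be the longer bond. The forecaster thought, probably wrongly since substitution usually helps a carbon to flatten, that the fully substituted C3 would resist the flattening that cleavage demands, so C3-N2 should be stretched less. For the energy, the forecaster expected the loss of dinitrogen to be easy on heating, and it thought that the barrier should stay within thermal reach. The barrier and each of the two lengths would get a figure from this reasoning.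

Now to the calculation. The optimised saddle point of the step has a single imaginary frequency of 485i cm-1, and the path runs in one stage. For the height of the step, what follows is enthalpy at B3LYP-D3(BJ)/def2-TZVP on geometries from B3LYP-D3(BJ)/def2-SVP in the gas phase wherever nothing else is named, with each barrier counted from the minimum at the reactant end of the path. The calculation gives the step a 3.0 kcal/mol barrier in enthalpy above the minimum at the reactant end of the path at B3LYP-D3(BJ)/def2-TZVP//B3LYP-D3(BJ)/def2-SVP in the gas phase. The blind forecast of 28.0 kcal/mol for the barrier in enthalpy above the minimum at the reactant end of the path at B3LYP-D3(BJ)/def2-TZVP//B3LYP-D3(BJ)/def2-SVP in the gas phase came out 25.0 kcal/mol too high. Past the saddle point comes a -42.5 kcal/mol reaction energy in enthalpy between the minima at the two ends of the path at B3LYP-D3(BJ)/def2-TZVP//B3LYP-D3(BJ)/def2-SVP in the gas phase.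

Turning to the bond at the methyl-bearing carbon, the optimised structures have C3-N2 at 1.52 Å at the reactant end of the path, and then C3-N2 at 1.78 Å at the transition state. The forecast of 1.95 Å for C3-N2 came out 0.17 Å too long. At the other end of the azo bridge stand N4-C7 at 1.52 Å at the reactant end of the path, and then N4-C7 at 1.83 Å at the transition state. As for that bond, the forecast of 2.15 Å for N4-C7 came out 0.32 Å too long. Side by side, N4-C7 at the transition state, 1.83 Å, is longer than C3-N2, 1.78 Å.

On the bonding, the bond orders are of Wiberg's kind, in the IAO basis and the charges are IAO charges, at B3LYP-D3(BJ)/def2-SVP. For the two breaking bonds, the bond order of C3-N2 at the transition state, 0.59, and that of N4-C7, 0.58, are about the same. In the departing nitrogen unit there is a bond order of 2.32 for N2-N4 at the transition state. Within the ring the same structure has a bond order of 1.22 for C3-N1 and a bond order of 1.22 for C7-C9, beside a bond order of 1.62 for C9-N1. C3-N2 makes up 47% of the stretching of the two breaking bonds in the imaginary mode, while N4-C7 makes up 53% of the stretching of the two breaking bonds in the imaginary mode. For the timing of the two, along the path N4-C7 and C3-N2 change together, and at the transition state, N4-C7 and C3-N2 are about equally far along. Counted bond by bond, C3-N2 has made 35% of its change in bond order at the transition state, and N4-C7 has made 37% of its change in bond order. For the pair, the two breaking bonds have made 36% of their change in bond order on average. On where the saddle point lies, the blind forecast that the transition state would be early holds: the saddle point is early.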